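The question is which two ring closures are open to `[O-][N+]#Cc1cccc(Cl)c1` and `C=C(C)F`, and how high the barrier of each one is.

Start with the drawn structures. In `Clc1cccc([C:7]#[N+:5][O-:2])c1` the carbon C7 carries the chloroaryl ring and is joined by a triple bond to N5, which bears the formal positive charge. N5 in turn carries O2, which bears the formal negative charge. In `C[C:9](F)=[CH2:6]` the carbon C9 carries a methyl group and a fluorine, while its double-bond partner C6 is a methylene end. The reacting ends of the nitrile oxide are C7 and O2, and those of the alkene are C9 and C6.

Each end of the one molecule must bond to an end of the other, and this can happen in two ways. On the substituted carbon at carbon path, C7-C9 forms and O2-C6 forms, as in `Clc1cccc([C:7]#[N+:5][O-:2])c1.C[C:9](F)=[CH2:6]>>C[C@@:9]1(F)[C:7](c2cccc(Cl)c2)=[N:5][O:2][CH2:6]1`. The product `C[C@:9]1(F)[CH2:6][O:2][N:5]=[C:7]1c1cccc(Cl)c1` has C9, with its methyl group and fluorine, bonded to C7 and its aryl ring. On the substituted carbon at oxygen path, C7-C6 forms and O2-C9 forms, as in `Clc1cccc([C:7]#[N+:5][O-:2])c1.C[C:9](F)=[CH2:6]>>C[C@@:9]1(F)[O:2][N:5]=[C:7](c2cccc(Cl)c2)[CH2:6]1`. In the product `C[C@:9]1(F)[CH2:6][C:7](c2cccc(Cl)c2)=[N:5][O:2]1`, C9 is bonded to O2 and to its fluorine, and C6 stands between C9 and C7. In both products the ring has five atoms, the triple bond C7-N5 drops to a double bond, and the alkene bond C9-C6 drops to a single bond.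

The forecaster reasoned that C7 would be the electrophilic end of the dipole and O2 the nucleophilic end. The forecaster argued that bonding C7 to C9 would force the methyl group and the fluorine against the chloroaryl ring. It reasoned that bonding C7 to C6 would leave these two groups facing only the small oxygen end. In the forecaster's view the methyl group and the fluorine should raise the orbital coefficient on C6. That would make C6 the natural partner for C7, and C9 would pair with O2. A carbon already bearing fluorine should also gain from a new bond to oxygen. The forecaster expected that the substituted carbon at oxygen path would have the lower barrier. The forecaster expected that the two barriers would stand clearly apart.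

What follows is electronic energy at ωB97M-V/def2-TZVP on geometries from B3LYP-D3(BJ)/def2-SVP in the gas phase wherever nothing else is named, with each barrier counted from the separated molecules. On the direction of the addition, the blind forecast that the substituted carbon at oxygen path would have the lower barrier holds: the barrier in electronic energy above the separated molecules at ωB97M-V/def2-TZVP//B3LYP-D3(BJ)/def2-SVP in the gas phase on the substituted carbon at oxygen path, 14.5 kcal/mol, is lower than that on the substituted carbon at carbon path, 18.8 kcal/mol. The blind forecast of 3.0 kcal/mol for the gap by which the substituted carbon at oxygen path would lie below the other, both barriers taken in electronic energy above the separated molecules at ωB97M-V/def2-TZVP//B3LYP-D3(BJ)/def2-SVP in the gas phase, came out 1.3 kcal/mol too small, which counts as a hit.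

The substituted carbon at oxygen path is favoured over the substituted carbon at carbon path, of the paths computed, and the barrier in electronic energy above the separated molecules at ωB97M-V/def2-TZVP//B3LYP-D3(BJ)/def2-SVP in the gas phase of the substituted carbon at oxygen path lies 4.3 kcal/mol below that of the substituted carbon at carbon path.

Next come the transition states, and at both of them the reacting atoms form a ring of five atoms. By bond order is meant the Wiberg bond order in the IAO basis, by charge the IAO charge, at B3LYP-D3(BJ)/def2-SVP. How far have the two new bonds come at each transition state? C7-C9 stands at 32% of its change in bond order at the transition state of the substituted carbon at carbon path, and O2-C6 stands at 28% of its change in bond order. C7-C6 stands at 29% of its change in bond order at the transition state of the substituted carbon at oxygen path, and O2-C9 stands at 18% of its change in bond order. The transition state is early in both paths.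

The charges at the two transition states can be set side by side, atom by atom. For the carbon of the nitrile oxide, the charge on C7 at the transition state of the substituted carbon at carbon path, 0.02 e, and that at the transition state of the substituted carbon at oxygen path, 0.04 e, are about the same. For its oxygen, the charge on O2 at the transition state of the substituted carbon at oxygen path, -0.33 e, is more negative than that at the transition state of the substituted carbon at carbon path, -0.29 e. The alkene carbons carry a charge of 0.27 e on C9 at the transition state of the substituted carbon at carbon path and a charge of -0.28 e on C6. Their counterparts carry a charge of 0.34 e on C9 at the transition state of the substituted carbon at oxygen path and a charge of -0.37 e on C6.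

Turning from the saddle points to the two products, the reaction energy in electronic energy between the separate, relaxed molecules of the two sides at ωB97M-V/def2-TZVP//B3LYP-D3(BJ)/def2-SVP in the gas phase on the substituted carbon at carbon path, -46.7 kcal/mol, is higher than that on the substituted carbon at oxygen path, -58.4 kcal/mol. Finally, the barrier in electronic energy above the separated molecules at B3LYP-D3(BJ)/def2-SVP in the gas phase on the substituted carbon at oxygen path, 9.5 kcal/mol, is lower than that on the substituted carbon at carbon path, 13.4 kcal/mol.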